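`C[c:1]1o[nH:7][c:2](=[O:3])[c:5]1N`

I begin with the bonds. N7-C1 forms. N7-C2 breaks. That is what the step from `C[c:1]1o[nH:7][c:2](=[O:3])[c:5]1N` to `C[C:1]1([C:5](N)=[C:2]=[O:3])O[NH:7]1` asks of me.

I read the reactant. It is a ring of five atoms. C1 carries a methyl group and is joined to the ring oxygen and to C5. C5 carries the amino group and is joined to C2. C2 bears O3 and is joined to N7. N7 holds a hydrogen and is joined to the ring oxygen.

Now I move N7. It lets go of C2 and attaches to C1. N7 keeps its bond to the ring oxygen, and that oxygen keeps its bond to C1, so a ring of three atoms closes in the product. The ring of five atoms is opened. C1-C5 drops to a single bond. C2-C5 rises to a double bond. C2 is then doubly bonded on both sides, to C5 and to O3, and hangs outside the small ring.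

At the saddle point the reacting atoms form a ring of four atoms. I count them: N7, C1, C5, C2.

How high is the climb, and how much does the number move when the level changes? I fix the convention: barriers are counted from the minimum at the reactant end of the path; unless something else is named they are given in electronic energy, in the gas phase, at B3LYP-D3(BJ)/def2-SVP.

I take the geometry's own level as the reference. The calculation gives an 88.4 kcal/mol barrier in electronic energy above the minimum at the reactant end of the path at B3LYP-D3(BJ)/def2-SVP in the gas phase. For the far side of the path it gives a reaction energy of 53.9 kcal/mol in electronic energy between the minima at the two ends of the path at B3LYP-D3(BJ)/def2-SVP in the gas phase.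

Now the next functional, as a single point. The calculation gives an 88.7 kcal/mol barrier in electronic energy above the minimum at the reactant end of the path at M06-2X/def2-TZVP//B3LYP-D3(BJ)/def2-SVP in the gas phase. Against the reference, going from B3LYP-D3(BJ)/def2-SVP to M06-2X/def2-TZVP//B3LYP-D3(BJ)/def2-SVP, in electronic energy in the gas phase, moves the barrier, counted from the minimum at the reactant end of the path, by 0.3 kcal/mol, which counts as about the same. The far side comes out as a reaction energy of 47.1 kcal/mol in electronic energy between the minima at the two ends of the path at M06-2X/def2-TZVP//B3LYP-D3(BJ)/def2-SVP in the gas phase.

Then the third functional. The calculation gives an 86.6 kcal/mol barrier in electronic energy above the minimum at the reactant end of the path at ωB97M-V/def2-TZVP//B3LYP-D3(BJ)/def2-SVP in the gas phase. The far side comes out as a reaction energy of 47.8 kcal/mol in electronic energy between the minima at the two ends of the path at ωB97M-V/def2-TZVP//B3LYP-D3(BJ)/def2-SVP in the gas phase. Against the reference, going from B3LYP-D3(BJ)/def2-SVP to ωB97M-V/def2-TZVP//B3LYP-D3(BJ)/def2-SVP, in electronic energy in the gas phase, lowers the barrier, counted from the minimum at the reactant end of the path, by 1.8 kcal/mol.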